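Question: for the step `O=[C:6]=[CH:3]Cl.CO[C:8](C)=[C:5]=O>>CO[C@@:8]1(C)[C:6](=O)[C@H:3](Cl)[C:5]1=O`, how high is the barrier, and how far does that number differ from one level of theory to the next at this one saddle point?

Answer: two bonds have to be made, C3-C5 and C6-C8, and no bond has to break outright. C3-C6 drops to a single bond, and C8-C5 drops to a single bond as well. The left-hand molecule brings C3, which carries the chlorine and one hydrogen, and C6, its carbonyl carbon. The right-hand molecule brings C8, which carries the methoxy group and the methyl group, and C5, its carbonyl carbon. In the product, C5 and C6 are each joined to both C3 and C8, so a four-membered ring closes. As drawn, from left to right, this step is a [2+2] cycloaddition of two ketenes to a cyclobutane-1,3-dione.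

The saddle point and the minima on both sides were optimised at B3LYP-D3(BJ)/def2-SVP, and every other level here is a single point on those geometries. Two things are open. How high is the saddle point at the level of the geometry? And what does each other level give for the barrier and for the reaction energy?

Energies are given in electronic energy at B3LYP-D3(BJ)/def2-SVP in the gas phase, unless something else is named, and a barrier is counted from the separated molecules. For the saddle point, the calculation finds a barrier of 4.4 kcal/mol in electronic energy above the separated molecules at B3LYP-D3(BJ)/def2-SVP in the gas phase. The two sides of the step are separated by a -39.0 kcal/mol reaction energy in electronic energy between the separate, relaxed molecules of the two sides at B3LYP-D3(BJ)/def2-SVP in the gas phase.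

What does the step look like with the dispersion term removed? Here the saddle point shows a barrier of 10.5 kcal/mol in electronic energy above the separated molecules at B3LYP/def2-SVP//B3LYP-D3(BJ)/def2-SVP in the gas phase. The two sides of the step stand at a -32.1 kcal/mol reaction energy in electronic energy between the separate, relaxed molecules of the two sides at B3LYP/def2-SVP//B3LYP-D3(BJ)/def2-SVP in the gas phase. At B3LYP-D3(BJ)/def2-SVP, in electronic energy, the D3(BJ) dispersion term lowers the barrier, counted from the separated molecules, by 6.1 kcal/mol.

And what if the basis set alone is changed? The saddle point now carries a barrier of 7.6 kcal/mol in electronic energy above the separated molecules at B3LYP-D3(BJ)/def2-TZVP//B3LYP-D3(BJ)/def2-SVP in the gas phase. For the whole step there is a -32.8 kcal/mol reaction energy in electronic energy between the separate, relaxed molecules of the two sides at B3LYP-D3(BJ)/def2-TZVP//B3LYP-D3(BJ)/def2-SVP in the gas phase. In electronic energy in the gas phase, the change from B3LYP-D3(BJ)/def2-SVP to B3LYP-D3(BJ)/def2-TZVP//B3LYP-D3(BJ)/def2-SVP raises the barrier, counted from the separated molecules, by 3.3 kcal/mol.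

Two levels remain, and they are taken one at a time. The saddle point has a barrier of 4.2 kcal/mol in electronic energy above the separated molecules at PBE0-D3(BJ)/def2-TZVP//B3LYP-D3(BJ)/def2-SVP in the gas phase. The two sides are separated by a -41.3 kcal/mol reaction energy in electronic energy between the separate, relaxed molecules of the two sides at PBE0-D3(BJ)/def2-TZVP//B3LYP-D3(BJ)/def2-SVP in the gas phase. In electronic energy in the gas phase, the change from B3LYP-D3(BJ)/def2-SVP to PBE0-D3(BJ)/def2-TZVP//B3LYP-D3(BJ)/def2-SVP moves the barrier, counted from the separated molecules, by 0.2 kcal/mol, which counts as about the same.

One level remains. For the whole step, the computed value is a -46.4 kcal/mol reaction energy in electronic energy between the separate, relaxed molecules of the two sides at PBE0-D3(BJ)/def2-SVP//B3LYP-D3(BJ)/def2-SVP in the gas phase. In electronic energy in the gas phase, the change from B3LYP-D3(BJ)/def2-SVP to PBE0-D3(BJ)/def2-SVP//B3LYP-D3(BJ)/def2-SVP lowers the barrier, counted from the separated molecules, by 2.7 kcal/mol. The saddle point itself shows a barrier of 1.7 kcal/mol in electronic energy above the separated molecules at PBE0-D3(BJ)/def2-SVP//B3LYP-D3(BJ)/def2-SVP in the gas phase. Beside it stands a barrier of 8.6 kcal/mol in electronic energy above the complex of the two partners at PBE0-D3(BJ)/def2-SVP//B3LYP-D3(BJ)/def2-SVP in the gas phase. Keep basis-set superposition in mind: with a double-zeta basis, partners that sit close use each other's basis functions, so the complex and the saddle point both come out a few kcal/mol too low relative to the separated molecules.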